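Follow the step `CCOC(=O)[C:2]1=[C:9](C(=O)OC)[C:5](=[O:4])[C:3](=[O:1])[N:10]1C>>CCOC(=O)/[C:2]([C:9](C(=O)OC)=[C:5]=[O:4])=[N:10]\C.[C-:3]#[O+:1]` along its path, from the reactant end to the product end, and say where its transition state lies and how high its barrier is.

N10-C3 and C3-C5 have to break, and the drawing shows no new bond between atoms that were apart. Both of these bonds meet at C3, so C3 leaves with O1, and the right-hand side holds `[C-]#[O+]` beside `CCOC(=O)/C(=N\C)C(=C=O)C(=O)OC`. As drawn, from left to right, this step is a loss of carbon monoxide from a pyrrole-2,3-dione to an imidoylketene.

The reactant holds a five-membered ring of one nitrogen and four carbons. Around the ring the atoms run N10, C2, C9, C5, C3 and back to N10. C3 is bonded to N10, C5 and O1 and to nothing else. N10 carries a methyl group, C2 the ethyl ester group and C9 the methyl ester group. O1 is doubly bonded to C3 and O4 to C5. C2 and C9 share the double bond of the ring. On the right-hand side of the arrow, C9-C2 drops to a single bond, N10-C2 rises to a double bond, C5-C9 rises to a double bond and C3-O1 rises to a triple bond. C5 stays bonded to O4 and C9, and C2 stays bonded to N10 and C9, so N10, C2, C9, C5 and O4 make up one open chain. The ethyl ester and methyl ester groups stand on both sides of the drawing, on C2 and C9.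

For the path, unless something else is named, an energy here is an electronic energy at B3LYP-D3(BJ)/def2-SVP in the gas phase, and a barrier is counted from the minimum at the reactant end of the path. The bond orders are of Wiberg's kind, in the IAO basis.

C3 is the atom to watch, with its bonds to N10 and C5: at 3% of the stretch of the path in which the bonds change the electronic energy at B3LYP-D3(BJ)/def2-SVP in the gas phase is 9.1 kcal/mol above the minimum at the reactant end of the path, with N10-C3 at 1.43 Å (bond order 1.03), C3-C5 at 1.71 Å (0.78). Along the path the bonds change in one stage.

How high is the barrier to parting C3 from the ring? The climb comes out as a 42.8 kcal/mol barrier in electronic energy above the minimum at the reactant end of the path at B3LYP-D3(BJ)/def2-SVP in the gas phase. Beside it stands a 39.9 kcal/mol barrier in electronic energy above the minimum at the reactant end of the path at ωB97M-V/def2-TZVP//B3LYP-D3(BJ)/def2-SVP in the gas phase.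

Where does the transition state lie on the way to C3 leaving the ring? The transition state comes at 58% of the stretch of the path in which the bonds change.

How far have the changes in N10-C3, C3-C5 and the other bonds come at the transition state? Judged by how far the bond changes have come at the transition state, 74% on average (under 40% early, over 60% late), the transition state is late; the per cent of the stretch says where it lies on the way, which is another measure.

Turning again to C3 and its two bonds, at 58% of the stretch of the path in which the bonds change the electronic energy at B3LYP-D3(BJ)/def2-SVP in the gas phase is 42.8 kcal/mol above the minimum at the reactant end of the path, with N10-C3 at 2.11 Å (bond order 0.29), C3-C5 at 2.30 Å (0.23). At 58% of that stretch the path is not yet at its end: the energy there lies 9.3 kcal/mol above the minimum at the product end of the path. For the whole step the calculation finds a reaction energy of 33.5 kcal/mol in electronic energy between the minima at the two ends of the path at B3LYP-D3(BJ)/def2-SVP in the gas phase. This step's reaction energy is better taken from ωB97M-V/def2-TZVP, which on the same geometries gives +24.7 kcal/mol.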